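Trace the step below from its reactant end to its product end, bond by bond, and state where its transition state lies.

The reactant end holds two separate molecules, and the step as drawn is `C[N+:5](=[CH2:8])[CH2-:3].CC[C:9](C)=[CH2:4]>>CC[C@:9]1(C)[CH2:3][N:5](C)[CH2:8][CH2:4]1`. As drawn, from left to right, this step is a 1,3-dipolar cycloaddition of an azomethine ylide to an alkene.

In the azomethine ylide, N5 carries a methyl group and the formal positive charge. It is joined by a double bond to the methylene carbon C8 and by a single bond to C3, a methylene carbon with the formal negative charge. In the alkene, C4 is a methylene end, joined by a double bond to C9, and C9 bears a methyl group and an ethyl group.

Reading across the arrow, C8-C4 forms and C3-C9 forms. C8-N5 drops to a single bond, and C4-C9 drops to a single bond. The product ring holds five atoms, in the sequence C9, C3, N5, C8, C4. N5 is a neutral ring nitrogen there and keeps its methyl group, and C9 is a stereocentre as drawn, with its methyl and ethyl groups. The path followed here is the exo one, with the methyl group of the alkene as the reference group.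

The level here is B3LYP-D3(BJ)/def2-SVP in the gas phase and the kind of energy electronic energy, save where another is named; a barrier is measured from the complex of the two partners. Bond orders are Wiberg bond orders in the IAO basis.

The pairs to watch are C8 with C4 and C3 with C9: at 1% of the stretch of the path in which the bonds change the electronic energy at B3LYP-D3(BJ)/def2-SVP in the gas phase is 1.2 kcal/mol above the complex of the two partners, with C8-C4 at 2.87 Å (bond order 0.07), C3-C9 at 2.88 Å (0.07).

Where does the transition state lie? 35% of the stretch of the path in which the bonds change lies before the transition state. The climb to that saddle point is a barrier above the complex of the two partners, in electronic energy at B3LYP-D3(BJ)/def2-SVP in the gas phase that comes to 3.6 kcal/mol. Beside it stands a barrier above the complex of the two partners, in electronic energy at ωB97M-V/def2-TZVP//B3LYP-D3(BJ)/def2-SVP in the gas phase that comes to 5.7 kcal/mol.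

How far have the bond changes come there? Judged by how far the bond changes have come at the transition state, 24% on average (under 40% early, over 60% late), the transition state is early; the per cent of the stretch says where it lies on the way, which is another measure.

Which of C8-C4 and C3-C9 has come further at the transition state? C8-C4 and C3-C9 are about equally far along at the transition state.

And over the whole path, do C8-C4 and C3-C9 change together or one after the other? Along the path C8-C4 and C3-C9 change together. The midpoints give the detail for each bond: C8-C4 reaches half of its change at 54% of the stretch of the path in which the bonds change, and C3-C9 reaches half of its change at 55% of that stretch. As for the shape of the path, the path runs in one stage.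

Now return to C8, C4, C3 and C9 on the product side of the saddle point: at 74% of the stretch of the path in which the bonds change the electronic energy at B3LYP-D3(BJ)/def2-SVP in the gas phase is 16.3 kcal/mol below the complex of the two partners, with C8-C4 at 2.00 Å (bond order 0.78), C3-C9 at 2.02 Å (0.72). From the point at 74% of that stretch the energy has 42.2 kcal/mol yet to fall to the minimum at the product end of the path. The calculation gives a reaction energy between the minima at the two ends of the path, in electronic energy at B3LYP-D3(BJ)/def2-SVP in the gas phase that comes to -58.5 kcal/mol.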